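`C=C(C)[C:3](=[CH2:2])[C:4](C)(N)[NH2:9]`

C4 carries two amino groups and a methyl group, and its neighbour C3 carries an isopropenyl group and a double bond to the methylene end C2: `C=C(C)[C:3](=[CH2:2])[C:4](C)(N)[NH2:9]>>C=C(C)[C:3]1([NH2:9])[CH2:2][C:4]1(C)N`. This step is classed by the bonds that change in it: a carbon-carbon bond forms, a carbon-nitrogen bond forms, a carbon-nitrogen bond breaks and a carbon-carbon double bond becomes a single bond; the other members are steps that start from one molecule, taken from two public data sets and computed anew, that share this pattern. Membership goes by the changing bonds and by which of them share an atom, not by what else the molecule bears; the largest member has 10 non-hydrogen atoms.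

The reactant is an open-chain diene with no ring in it. One of its two double bonds, C3-C2, lies at the reacting atoms; the other belongs to the isopropenyl group on C3. N9 is one of the two amino nitrogens on C4, so C4 starts with two carbon neighbours and two nitrogen neighbours. The C4-N9 bond breaks and the C3-N9 bond forms: N9 changes its carbon, from C4 to C3. C2 is bonded to C3 alone among the heavy atoms in the reactant. The C4-C2 bond forms in the same step, and C3-C2 drops to a single bond. At the saddle point, C2, C3, C4 and N9 make up a ring of four atoms. The product `C=C(C)[C:3]1([NH2:9])[CH2:2][C:4]1(C)N` is a cyclopropane, and its new three-membered ring is C2, C3 and C4. C3 now bears N9 and the isopropenyl group, C4 bears the other amino group and the methyl group, and C2 is the ring methylene.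

In this class one molecule passes through the saddle point; its barriers here are measured from the minimum at the reactant end of the path, at B3LYP-D3(BJ)/def2-SVP, gas phase, on that level's own geometries and harmonic frequencies. Vibrations keep half a quantum each even at absolute zero: the zero-point energy; its change on the way to the saddle point goes into the barrier. The electronic barrier of this step, 71.4 kcal/mol, becomes 67.6 kcal/mol with zero-point energy: the correction amounts to -3.8 kcal/mol. 180 steps counted for the class: a median correction of -2.0 kcal/mol, four in five between -3.8 kcal/mol and -1.2 kcal/mol; this step's correction lies at the lower end of that range. A margin of 1.8 kcal/mol around the electronic barrier less 2.0 kcal/mol took in at least four in five of these steps: keep it for a further step. Checked on this step itself: 69.4 kcal/mol from the rule, 67.6 kcal/mol from the calculation, a distance of 1.8 kcal/mol, inside the margin.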